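Two bonds have to be made in `COC[N:8]=[N+:3]=[N-:5].CC(=O)[C:4]#[CH:6]>>COC[n:8]1[n:3][n:5][cH:6][c:4]1C(C)=O`: N8-C4 and N5-C6 form, and the drawing has no bond that breaks. N8 and N5 are the two ends of the chain of three nitrogens, with N3 between them. C4 and C6 are the two carbons of the triple bond. N8 carries the methoxymethyl group, C4 carries the acetyl group and C6 carries a hydrogen.

What ring do these two new bonds close? The product `COC[n:8]1[n:3][n:5][cH:6][c:4]1C(C)=O` has a five-membered ring of N8, N3, N5, C6 and C4, with the acetyl group on C4 next to N8, and C6 keeps its hydrogen.

The step drawn here, read from left to right, is a 1,3-dipolar cycloaddition of an azide to an alkyne.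

Where was the geometry found? The saddle point and the minima on both sides were optimised at B3LYP-D3(BJ)/def2-SVP, in the gas phase. Every other level here is a single point on those geometries. What does each of those levels do to the barrier of this one saddle point, how high does the barrier stand at each, and what becomes of the reaction energy?

Unless something else is named, an energy here is an electronic energy at B3LYP-D3(BJ)/def2-SVP in the gas phase and a barrier is counted from the separated molecules.

Begin with the two single points whose names carry no correction term. Set against B3LYP-D3(BJ)/def2-SVP, B3LYP/6-31G(d)//B3LYP-D3(BJ)/def2-SVP raises the barrier, counted from the separated molecules, by 6.6 kcal/mol; both barriers are in electronic energy in the gas phase. The second of this pair has the basis set of the geometry's own level. Set against B3LYP-D3(BJ)/def2-SVP, B3LYP/def2-SVP//B3LYP-D3(BJ)/def2-SVP raises the barrier, counted from the separated molecules, by 7.5 kcal/mol; both barriers are in electronic energy in the gas phase. Next stands the single point that differs from the geometry's own level in the basis set. Set against B3LYP-D3(BJ)/def2-SVP, B3LYP-D3(BJ)/def2-TZVP//B3LYP-D3(BJ)/def2-SVP raises the barrier, counted from the separated molecules, by 4.8 kcal/mol; both barriers are in electronic energy in the gas phase. The last single point has another functional in its name, on that same basis set. Set against B3LYP-D3(BJ)/def2-SVP, PBE0-D3(BJ)/def2-TZVP//B3LYP-D3(BJ)/def2-SVP raises the barrier, counted from the separated molecules, by 3.6 kcal/mol; both barriers are in electronic energy in the gas phase.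

How high is the barrier at each level, taken in the same order? With the saddle point and the minima on both sides kept as optimised at B3LYP-D3(BJ)/def2-SVP, the barrier in electronic energy above the separated molecules in the gas phase comes to 8.5 kcal/mol at B3LYP-D3(BJ)/def2-SVP, 15.1 kcal/mol at B3LYP/6-31G(d), 16.0 kcal/mol at B3LYP/def2-SVP, 13.3 kcal/mol at B3LYP-D3(BJ)/def2-TZVP and 12.1 kcal/mol at PBE0-D3(BJ)/def2-TZVP.

And the reaction energy, from the separate molecules on the left to the separate product on the right? The geometry's own level has a reaction energy of -79.6 kcal/mol in electronic energy between the separate, relaxed molecules of the two sides at B3LYP-D3(BJ)/def2-SVP in the gas phase. The first single point gives a reaction energy of -73.8 kcal/mol in electronic energy between the separate, relaxed molecules of the two sides at B3LYP/6-31G(d)//B3LYP-D3(BJ)/def2-SVP in the gas phase. The second comes to a reaction energy of -73.1 kcal/mol in electronic energy between the separate, relaxed molecules of the two sides at B3LYP/def2-SVP//B3LYP-D3(BJ)/def2-SVP in the gas phase. For the third, the calculation has a reaction energy of -70.4 kcal/mol in electronic energy between the separate, relaxed molecules of the two sides at B3LYP-D3(BJ)/def2-TZVP//B3LYP-D3(BJ)/def2-SVP in the gas phase. The last single point has a reaction energy of -81.4 kcal/mol in electronic energy between the separate, relaxed molecules of the two sides at PBE0-D3(BJ)/def2-TZVP//B3LYP-D3(BJ)/def2-SVP in the gas phase.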